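The forecaster reasoned from `O=c1o[cH:4][cH:2][cH:5][cH:7]1.C[C:9](C1CC1)=[CH2:1]>>C[C@:9]1(C2CC2)[C@@H:7]2C(=O)O[C@@H:4]([CH:2]=[CH:5]2)[CH2:1]1` that the ring would have to give up its conjugation through the lactone. As drawn, from left to right, this step is a Diels-Alder reaction of a 2-pyrone with an alkene. Partner A is `O=c1[cH:7][cH:5][cH:2][cH:4]o1`, which bears C2, C4, C5 and C7, and partner B is `[CH2:1]=[C:9](C)C1CC1`, which bears C1 and C9.

Reading the drawing: partner A is a ring of six atoms, with the ring oxygen and the carbonyl carbon side by side. C4 sits on the ring oxygen and C7 on the carbonyl carbon. C9 holds the methyl and the cyclopropyl group, and C1 is a bare methylene end. Two bonds form, C7-C9 and C4-C1. C5-C2 rises to a double bond. Each of C7-C5, C2-C4 and C9-C1 drops to a single bond. In the product C4 and C7 are bridgeheads joined by three bridges of two atoms each: the lactone unit, C2 and C5, and C1 and C9. C9 ends up with four carbon neighbours.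

The forecaster thought that a ring locked in the reactive geometry would help. It reasoned that the alkene would bring no activating group. The forecaster judged methyl and cyclopropyl to be mild donors. It judged the ring to be a mild acceptor at best. In the forecaster's view the electronic match would be weak. The forecaster concluded that the barrier would stand above that of an activated case.

The two new bonds should differ in length. The forecaster reasoned that the substituents on C9 would hold C7-C9 back. It argued that C1 would be the nucleophilic end of the alkene. It thought that C4 beside the ring oxygen would be the more electrophilic terminus. The forecaster concluded that C4-C1 would be the shorter distance and that C7-C9 would stay noticeably longer. The forecaster reasoned that a high barrier and a weakly stabilised product would make the transition state central.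

Over to the calculation, where the path has a single stage. For the energies, what follows is electronic energy at ωB97M-V/def2-TZVP on geometries from B3LYP-D3(BJ)/def2-SVP in the gas phase, with each barrier counted from the complex of the two partners, wherever nothing else is named. Does the medium matter for the height? At B3LYP-D3(BJ)/def2-SVP, in electronic energy, the SMD (solvation model based on density) continuum model of acetonitrile in place of the gas phase moves the barrier, counted from the separated molecules, by 0.3 kcal/mol: the two values count as about the same. At B3LYP-D3(BJ)/def2-SVP, in electronic energy, the SMD (solvation model based on density) continuum model of toluene in place of the gas phase moves the barrier, counted from the separated molecules, by 0.4 kcal/mol: the two values count as about the same.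

Now, how high is the climb? Level after level on the same structures (the saddle point and the minima on both sides, from B3LYP-D3(BJ)/def2-SVP), the barrier in electronic energy above the complex of the two partners in the gas phase reads 24.3 kcal/mol at B3LYP-D3(BJ)/def2-SVP, 23.9 kcal/mol at B3LYP-D3(BJ)/6-31G(d), 27.4 kcal/mol at ωB97X-D/6-311+G(d,p), 28.7 kcal/mol at ωB97X-D/def2-TZVP and 26.9 kcal/mol at ωB97M-V/def2-TZVP. The blind forecast of 27.0 kcal/mol for the barrier in electronic energy above the complex of the two partners at ωB97M-V/def2-TZVP//B3LYP-D3(BJ)/def2-SVP in the gas phase came out 0.1 kcal/mol too high, which counts as a hit.

Over the whole step the calculation has a reaction energy that comes to -22.9 kcal/mol between the minima at the two ends of the path, in electronic energy at ωB97M-V/def2-TZVP//B3LYP-D3(BJ)/def2-SVP in the gas phase.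

Which frontier orbitals face each other across the two partners? The pair to look at is the HOMO of partner B at -6.6 eV at B3LYP-D3(BJ)/def2-SVP and the LUMO of partner A at -1.9 eV at B3LYP-D3(BJ)/def2-SVP. On the gaps, the gap from the HOMO of partner A to the LUMO of partner B at B3LYP-D3(BJ)/def2-SVP, 7.1 eV, is larger than the gap from the HOMO of partner B to the LUMO of partner A at B3LYP-D3(BJ)/def2-SVP, 4.7 eV.

Next, the geometry of the two new bonds. For scale, the product has C7-C9 measuring 1.58 Å at the product end of the path and C4-C1 measuring 1.54 Å. Next comes C7-C9 measuring 2.46 Å at the transition state. The forecast of 2.50 Å for C7-C9 came out 0.04 Å too long, which counts as a hit. The other new bond shows C4-C1 measuring 2.03 Å. The forecast of 2.15 Å for C4-C1 came out 0.12 Å too long, which counts as a hit.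

What do the bonds look like in electronic terms at that point? The bond orders are of Wiberg's kind, in the IAO basis and the charges are IAO charges, at B3LYP-D3(BJ)/def2-SVP. The two new bonds carry a C7-C9 bond order of 0.27 at the transition state and a C4-C1 bond order of 0.49. The old bonds of the ring come with a C5-C2 bond order of 1.49, a C7-C5 bond order of 1.38 and a C2-C4 bond order of 1.29. The alkene bond stands at a C9-C1 bond order of 1.41.

Does charge move between the partners? Here partner B has given up 0.11 e of charge at the transition state.

And how far along is the saddle point? C7-C9 has made 30% of its change in bond order at the transition state, and C4-C1 has made 50% of its change in bond order. The two forming bonds have made 40% of their change in bond order on average. The blind forecast that the transition state would be central does not hold: this is an early transition state.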